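How far can the median of a class stand in for one of its members? Let us try that on a case we can draw on the board.

We have two molecules. One is `C[CH:7]=[CH2:6]`, a chain of three carbons whose double bond joins C7 and C6. The second is `[H]/N=[CH:8]\[NH2:3]`, where C8 carries the amino nitrogen N3 by a single bond and an imine nitrogen by a double bond. The product is `[H]/N=[CH:8]\[CH2:6][CH:7](C)[NH2:3]`. We read the changes off the drawings. C6-C8 forms. C7-N3 forms. N3-C8 breaks. C7-C6 drops to a single bond. In the product the two carbons of the former double bond stand between C8 and N3, and the imine end is drawn as it was. The four reacting atoms, C6, C7, N3 and C8, make a ring of four atoms at the transition state.

What do we know before we compute anything for this case?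

The members of the class share this much: C6-C8 and C7-N3 form, N3-C8 breaks, and C7-C6 changes its bond order, from two reactant molecules, in the RGD1 data set, computed anew at B3LYP-D3(BJ)/def2-SVP. Nothing else is shared by rule. The numbers of the class are counted over 47 of the reactions of this class from the RGD1 data set that we have computed anew, each with a path of our own that joins its two ends.

Now we need energies, and a convention for them: what follows is electronic energy at ωB97M-V/def2-TZVP on geometries from B3LYP-D3(BJ)/def2-SVP in the gas phase wherever nothing else is named, with each barrier counted from the complex of the two partners.

How close does such a card come over its own members? The count gives a mean absolute error of 7.3 kcal/mol for the card's own estimate of the barrier in electronic energy (the median of the other members), each member left out in turn.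

Where does the anchor itself lie? We find a median barrier of the class of 56.5 kcal/mol in electronic energy above the complex of the two partners.

What does that mean for our pair of molecules? Here the class card's estimate of 56.4 kcal/mol for the barrier in electronic energy above the complex of the two partners at ωB97M-V/def2-TZVP//B3LYP-D3(BJ)/def2-SVP in the gas phase, made without this reaction, came out 8.9 kcal/mol too low.

For comparison, the calculation on this reaction itself gives a barrier of 65.3 kcal/mol in electronic energy above the complex of the two partners at ωB97M-V/def2-TZVP//B3LYP-D3(BJ)/def2-SVP in the gas phase. Along the same path we get a reaction energy of -9.6 kcal/mol in electronic energy between the minima at the two ends of the path at ωB97M-V/def2-TZVP//B3LYP-D3(BJ)/def2-SVP in the gas phase.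

Let us go on to the lengths, bond by bond. How widely does the new carbon-carbon bond vary across the class? The spread runs from a 10th-percentile C6-C8 length of 1.60 Å at the transition states of the class to a 90th-percentile C6-C8 length of 2.14 Å. For the breaking bond we have a 10th-percentile N3-C8 length of 1.52 Å, a median N3-C8 length of 1.54 Å and a 90th-percentile N3-C8 length of 1.61 Å.

What does the card say for our own saddle point? For the carbon-carbon bond, the class card's estimate of 1.78 Å for C6-C8 at the transition state, made without this reaction, came out 0.03 Å too short. For the carbon-nitrogen bond that closes, the class card's estimate of 2.02 Å for C7-N3 at the transition state, made without this reaction, came out 0.09 Å too long. For the one that opens, the class card's estimate of 1.54 Å for N3-C8 at the transition state, made without this reaction, came out exactly right.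

The optimised saddle point of this reaction has C6-C8 at 1.81 Å and C7-N3 at 1.93 Å and N3-C8 at 1.54 Å at the transition state.

How do the two bonds to N3 stand against one another in that ring? In the optimised structure, C7-N3 at the transition state, 1.93 Å, is longer than N3-C8, 1.54 Å.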